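The bonds that form and break come first, and the answer to this exam question starts by reading them off the step: `[CoH:5]<-1(<-[C-]#[O+])(<-[CH:3]([C@@]2(C)[C@H]([C@@H]([C@@]34CC[C@H]([C@@]([C@@H](C2)[OH:4])(C3=CC(=O)C4)C)C)C)O)=[CH2:1]1)(<-[C-]#[O+:2])<-[P:6](C)(C)C>>[Co:5](<-[C-]#[O+])(<-[P:6](C)(C)C)([CH2:1][CH2:3][C@]1(C)C[C@H]([C@]2(C)[C@H](C)CC[C@]3(CC(C=C23)=O)[C@H]([C@@H]1O)C)[OH:4])<-[C-]#[O+:2]`. C3-H5 forms, and Co5-H5 and Co5-C3 pass into an agostic contact. What happens here is a hydride shift from cobalt to the inner carbon of a bound alkene. Arrows mark ligand atoms that lend electrons to the metal, and arrows from neighbouring carbons stand for one side-on hold. Behind both energies and geometries stands OrbMol v2 (a neural network potential); OrbMol v2 aims to copy ωB97M-V/def2-TZVPD, and a small network trained at that level on similar steps corrected both geometries and energies.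

Now read what sits on the metal. The ligands of Co5 at the start include trimethylphosphine and two carbon monoxide ligands. Beside these, Co5 carries H5 and the alkene C3-C1 at the start. C1 is the terminal methylene carbon of that alkene, and C3 bears a fused ring framework with two hydroxyl groups and a ring ketone. H4 belongs to one of those hydroxyl groups, and O2 belongs to one of the carbon monoxide ligands. In the end structure, C1 is bonded to Co5 as an alkyl carbon, and C3 carries the former H5. At the end H5 and C3 are held by Co5 in an agostic contact, which the drawing does not show.

The drawing leaves several questions open. What spin state do the three points carry? All three points were calculated as singlets. Which arrangements of the ligands enter the comparison? One arrangement of the ligands was computed. Where does the phosphine stand in relation to the travelling hydrogen? At the start P6 stands beside H5 on Co5, and at the end it still stands beside H5. How does the alkene lie on the metal? At the start the alkene lies across the line from Co5 to H5, and at the transition state it is still partly turned. Do other groups of the molecule enter the picture? No other reactive group of the molecule was tried.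

The shape at the three points can now be followed, beginning with the hydrogen in transit. Co5-H5 is 1.47 Å in the first minimum, 1.48 Å at the saddle point and 1.73 Å in the second minimum. C3-H5 passes from 1.80 Å at the saddle to 1.17 Å in the second minimum. The angle at the metal belongs to the same motion. The angle C1-Co5-H5 measures 91° in the transition structure. Next come the carbons of the former alkene. In the first minimum Co5-C3 is 2.13 Å, at the saddle point 2.16 Å, in the second minimum 2.23 Å. C3-C1 is 1.40 Å in the first minimum, 1.40 Å at the saddle point and 1.50 Å in the second minimum. Co5-C1 passes from 2.06 Å at the saddle point to 1.95 Å in the second minimum. Two remaining contacts complete the survey, one at the phosphine and one between the framework and a carbonyl ligand. At the transition state Co5-P6 stands at 2.20 Å; it is 2.16 Å in the first minimum and 2.22 Å in the second minimum. The distance H4···O2 passes from 2.1 Å through 2.5 Å in the transition structure to 2.7 Å.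

The energies close the answer. Barriers are counted from the first minimum, as gas-phase electronic energy. The step requires a climb of 5.9 kcal/mol to the saddle point. The barrier rests on a single starting conformer. The end lies 7.1 kcal/mol below the start, which leaves 13.0 kcal/mol for the reverse step. Electronic energies include no zero-point energy, and a hydrogen moves in this step. One limit of the answer remains to be stated. Just this step of the cycle was calculated.

The drawing fixed which carbon ends on cobalt, and the calculation did not choose it.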